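On seeing `C[O:8][CH:5]1NC[CH:1](O)[NH:4]1>>[H]/[N:4]=[CH:5]/NC[CH:1](O)[O:8]C`, the forecaster thought of a concerted rearrangement of the five-membered ring.

What does the drawing settle? In the reactant, C5 carries the methoxy group through O8 and C1 carries the hydroxyl group. N4 joins these two carbons in the ring. C1-O8 forms, C1-N4 breaks, C5-O8 breaks, and C5-N4 rises to a double bond. The ring opens, and N4 ends up at the end of an open chain.

How should these changes be coupled? The forecaster pictured three events in one step. It reasoned that the lone pair on N4 would push into C5 and that this push would expel O8. It reasoned that O8 would swing over to C1 and that C1-N4 would break in the same motion. To the forecaster C5, N4, C1 and O8 formed a four-center arrangement.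

How high should the barrier be? The forecaster thought that the hydroxyl on C1 should donate into that carbon as C1-N4 lengthened. It thought that the second ring nitrogen should donate into C5 as the methoxy group left. It reasoned that opening the ring and forming a conjugated carbon-nitrogen double bond should also lower the cost. Against this, a four-center shift of a heteroatom should be geometrically costly. It also reasoned that a polarized transition state would find no solvent to stabilize it. The forecaster judged the two sides and named one figure for the barrier.

What should the saddle point look like? The forecaster reasoned that C1-N4 would stretch past a normal single bond and that it would stay unsevered. It expected C1-O8 to be slightly longer, since O8 should still be partly attached to C5. It judged bond making and breaking to be roughly balanced, so the transition state should be central.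

How long is the new bond at the saddle point? The optimised structures have C1-O8 measuring 1.41 Å at the product end of the path and C1-O8 measuring 2.37 Å at the transition state. The forecast of 2.05 Å for C1-O8 was 0.32 Å too short.

And the ring bond that breaks? The calculation has C1-N4 measuring 1.44 Å at the reactant end of the path and C1-N4 measuring 2.28 Å at the transition state. The forecast of 1.95 Å for C1-N4 was 0.33 Å too short.

What happens on the methoxy side? The computed structures there show C5-O8 measuring 1.42 Å at the reactant end of the path and C5-O8 measuring 1.93 Å at the transition state.

Lengths alone leave the look of the saddle point open, so the next question concerns the bonding itself. By bond order is meant the Wiberg bond order in the IAO basis, by charge the IAO charge, at B3LYP-D3(BJ)/def2-SVP. The saddle point carries a bond order of 0.25 for C1-O8 at the transition state, a bond order of 0.33 for C1-N4 and a bond order of 0.34 for C5-O8. Beside them stands a bond order of 1.46 for C5-N4. The bond order of C1-N4 at the transition state, 0.33, and that of C5-O8, 0.34, are about the same. In terms of progress, C1-O8 stands at 27% of its change in bond order at the transition state. Next, C1-N4 stands at 69% of its change in bond order. On the methoxy side, C5-O8 stands at 63% of its change in bond order. Bond breaking thus runs ahead of bond making, where the forecaster had judged the two to be roughly balanced. The path has a single stage. Along the path C1-N4 changes before C1-O8, and along the path C1-O8 lags behind C5-O8. On average the three forming and breaking bonds stand at 53% of their change in bond order at the transition state, with a synchronicity of 0.75 at the transition state. The blind forecast that the transition state would be central holds: this is a central transition state.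

Where does the charge sit on the two heteroatoms? The reactant end has -0.42 e on N4 at the reactant end of the path and -0.42 e on O8. The saddle point has -0.55 e on N4 at the transition state and -0.57 e on O8.

That leaves the energy of the step, and the height of the climb. Energies are given in electronic energy at ωB97M-V/def2-TZVP//B3LYP-D3(BJ)/def2-SVP in the gas phase, unless something else is named, and a barrier is counted from the minimum at the reactant end of the path. Between its two ends the step carries a -1.9 kcal/mol reaction energy in electronic energy between the minima at the two ends of the path at ωB97M-V/def2-TZVP//B3LYP-D3(BJ)/def2-SVP in the gas phase. Keeping the structures of the saddle point and of the minima on both sides as B3LYP-D3(BJ)/def2-SVP gave them, the barrier in electronic energy above the minimum at the reactant end of the path in the gas phase is 82.1 kcal/mol at B3LYP-D3(BJ)/def2-SVP, 92.5 kcal/mol at M06-2X/def2-TZVP and 88.3 kcal/mol at ωB97M-V/def2-TZVP. The blind forecast of 42.0 kcal/mol for the barrier in electronic energy above the minimum at the reactant end of the path at ωB97M-V/def2-TZVP//B3LYP-D3(BJ)/def2-SVP in the gas phase was 46.3 kcal/mol too low.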